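Same two molecules, two ways to join them. I start from the pair: `COC(=O)C[N+:9](=[CH2:5])[O-:1]` and `COCC[C:8]#[CH:7]`. In the one, N9 carries C5, O1 and the ester arm. In the other, a triple bond links C7 and C8. C8 carries the methoxyethyl chain and C7 carries a hydrogen. So C5 and O1 are the two ends that reach for the triple bond, and the two carbons can be paired with them in two ways.

I write out the substituted carbon at oxygen path: `COC(=O)C[N+:9](=[CH2:5])[O-:1].COCC[C:8]#[CH:7]>>COCC[C:8]1=[CH:7][CH2:5][N:9](CC(=O)OC)[O:1]1`. Here C5-C7 forms and O1-C8 forms. The chain-bearing carbon ends up bonded to oxygen.

Now the substituted carbon at carbon path: `COC(=O)C[N+:9](=[CH2:5])[O-:1].COCC[C:8]#[CH:7]>>COCC[C:8]1=[CH:7][O:1][N:9](CC(=O)OC)[CH2:5]1`. Here C5-C8 forms and O1-C7 forms. The chain-bearing carbon ends up bonded to C5, and the hydrogen-bearing carbon ends up bonded to oxygen.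

Both drawings close a ring of five atoms, containing O1, N9, C5, C7 and C8. On both, C5-N9 drops to a single bond and C7-C8 drops to a double bond. The ester arm and the methoxy end stay as drawn. The whole difference is the orientation of the chain-bearing carbon.

That leaves three questions. How far have the new bonds come at each transition state? How high is each barrier? What sets the two transition states apart?

I take the bonds now, and by bond order is meant the Wiberg bond order in the IAO basis, at B3LYP-D3(BJ)/def2-SVP. I begin with the substituted carbon at oxygen path and look at the carbon-carbon bond. C5-C7 has covered 35% of the way to its product bond order at the transition state of the substituted carbon at oxygen path. Then the carbon-oxygen bond of the same path. O1-C8 has covered 25% of the way to its product bond order. I note the mean as well: on average the two forming bonds stand at 30% of their change in bond order.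

I ask the same of the substituted carbon at carbon path. C5-C8 has covered 34% of the way to its product bond order at the transition state of the substituted carbon at carbon path. Its carbon-oxygen bond comes next. O1-C7 has covered 29% of the way to its product bond order at the transition state of the substituted carbon at carbon path. Again I note the mean: on average the two forming bonds stand at 31% of their change in bond order.

Now I need energies. Unless something else is named, an energy here is an electronic energy at ωB97M-V/def2-TZVP on geometries from B3LYP-D3(BJ)/def2-SVP in the gas phase and a barrier is counted from the separated molecules. How high are the two barriers? Going from the substituted carbon at oxygen path to the substituted carbon at carbon path raises the barrier in electronic energy above the separated molecules at ωB97M-V/def2-TZVP//B3LYP-D3(BJ)/def2-SVP in the gas phase by 3.2 kcal/mol, from 9.5 kcal/mol to 12.7 kcal/mol. That gives the verdict: the substituted carbon at oxygen path is favoured over the substituted carbon at carbon path, of the paths computed.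

What separates the two saddle points? I start with their place along the path. The transition state is early in both paths. How much bond change has each made? The mean share of their change in bond order that the two forming bonds have made at the transition state of the substituted carbon at oxygen path, 30%, and that at the transition state of the substituted carbon at carbon path, 31%, are about the same.

How evenly do the two new bonds share the work? The synchronicity at the transition state of the substituted carbon at oxygen path, 0.84, is smaller than that at the transition state of the substituted carbon at carbon path, 0.93. I check the pair on the second path. C5-C8 and O1-C7 are about equally far along at the transition state of the substituted carbon at carbon path.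

Do the two products differ in energy? The reaction energy in electronic energy between the separate, relaxed molecules of the two sides at ωB97M-V/def2-TZVP//B3LYP-D3(BJ)/def2-SVP in the gas phase on the substituted carbon at oxygen path, -54.7 kcal/mol, and that on the substituted carbon at carbon path, -54.3 kcal/mol, are about the same.

I return to the two barriers for one final comparison. The barrier in electronic energy above the separated molecules at B3LYP-D3(BJ)/def2-SVP in the gas phase on the substituted carbon at oxygen path, 2.5 kcal/mol, is lower than that on the substituted carbon at carbon path, 6.8 kcal/mol.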